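`O=C(O)c1sc(-c2ccccc2)cc1N1C(=O)CCC[C@H:1]1[C@H:3]1[CH2:2][CH2:8][C@H:5]([CH3:4])[CH2:6][CH2:7]1`

A methyl group, C4, hangs on C5. Across the ring, C3 carries C1, a carbon of a six-membered lactam. The lactam nitrogen is bonded to C1, to the lactam carbonyl and to a thiophene, and that thiophene also holds a carboxylic acid and a phenyl group. Here is the whole molecule: `O=C(O)c1sc(-c2ccccc2)cc1N1C(=O)CCC[C@H:1]1[C@H:3]1[CH2:2][CH2:8][C@H:5]([CH3:4])[CH2:6][CH2:7]1` I trace the moving ring as C5-C8-C2-C3-C7-C6, closed by the bond from C6 back to C5. The other ring members, C8, C2, C7 and C6, bear only hydrogens. The step is a cyclohexane ring moving out of its chair. I watch this ring and the groups on C5 and C3. The neural network potential OrbMol v2 supplied the coordinates and energies. The drawing leaves several things open. Which chair do I start from, and where do C4 and C1 point in it? What shape waits at the far end of the step? Does the ring pucker deeper along the way? How high is the pass, and where does the step end? I take the shapes first. The chair is the one in which C4 on C5 is equatorial and C1 on C3 is equatorial. The ring sets out as a chair and finishes as a boat-like form. The ring's puckering amplitude goes from 0.58 Å in the chair to 0.59 Å in the transition structure and to 0.78 Å in the boat-like form. The potential aims to copy ωB97M-V in def2-TZVPD. Now I turn to the energy profile along the fold. The scale is gas-phase electronic energy, from the starting minimum. The path crosses a saddle point 11.5 kcal/mol above the start. One initial conformer underlies the barrier. The step ends 7.1 kcal/mol above its start. I also note a barrier of 4.4 kcal/mol for the way back. The step ends before the other chair, which was not calculated.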